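Student: When someone quotes the barrier of this step, which number do they mean?

Tutor: Begin with the bonds that have to be made and broken: in `C[S@:7]([CH2:9][C:2](c1cc(F)cc(F)c1)=[CH2:6])=[O:8]>>C[S:7][O:8][CH2:6][C:2](c1cc(F)cc(F)c1)=[CH2:9]`, C6-O8 forms and C9-S7 breaks. Now read the left-hand structure atom by atom. S7 carries a methyl group, O8 and the methylene carbon C9. C9 is joined to C2, and C2 carries the ring with its two fluorine atoms and a double bond to the methylene end C6. On the right, S7 keeps its methyl group and O8, and O8 is now bonded to C6. C2-C9 rises to a double bond and C6-C2 drops to a single bond. S7-O8 drops to a single bond as well. At the transition state the reacting atoms S7, O8, C6, C2 and C9 form a ring of five atoms.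

As drawn, from left to right, this step is a [2,3]-sigmatropic rearrangement of an allylic sulfoxide or selenoxide (the Mislow-Evans type).

Your question now splits into several. How high does the saddle point lie above the reactant? What becomes of that height when the same structures are treated by other methods? What does a surrounding continuum do to it? And where does the step end up? Every barrier below belongs to the same saddle point.

We need a convention for the energies. Unless something else is named, an energy here is an electronic energy at ωB97M-V/def2-TZVP on geometries from B3LYP-D3(BJ)/def2-SVP in the gas phase and a barrier is counted from the reactant at its lowest located minimum. This step then has a 24.4 kcal/mol barrier in electronic energy above the reactant at its lowest located minimum at ωB97M-V/def2-TZVP//B3LYP-D3(BJ)/def2-SVP in the gas phase.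

The method is the next question. With the saddle point and the minima on both sides kept as optimised at B3LYP-D3(BJ)/def2-SVP, the barrier in electronic energy above the reactant at its lowest located minimum in the gas phase comes to 11.9 kcal/mol at B3LYP-D3(BJ)/def2-SVP, 13.5 kcal/mol at B3LYP-D3(BJ)/6-31G(d), 14.9 kcal/mol at PBE0-D3(BJ)/def2-SVP, 21.8 kcal/mol at PBE0-D3(BJ)/def2-TZVP and 24.4 kcal/mol at ωB97M-V/def2-TZVP. Now take the method that produced the geometries as the starting point for each comparison. To begin with, from B3LYP-D3(BJ)/def2-SVP to B3LYP-D3(BJ)/6-31G(d)//B3LYP-D3(BJ)/def2-SVP the barrier, counted from the reactant at its lowest located minimum, rises by 1.6 kcal/mol; both barriers are in electronic energy in the gas phase. Next, from B3LYP-D3(BJ)/def2-SVP to PBE0-D3(BJ)/def2-SVP//B3LYP-D3(BJ)/def2-SVP the barrier, counted from the reactant at its lowest located minimum, rises by 3.0 kcal/mol; both barriers are in electronic energy in the gas phase. The third comparison is this one: from B3LYP-D3(BJ)/def2-SVP to PBE0-D3(BJ)/def2-TZVP//B3LYP-D3(BJ)/def2-SVP the barrier, counted from the reactant at its lowest located minimum, rises by 9.9 kcal/mol; both barriers are in electronic energy in the gas phase.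

Now surround the molecule with a continuum. Going from the gas phase to a conductor-like polarizable continuum model of acetonitrile at B3LYP-D3(BJ)/def2-SVP, in electronic energy, raises the barrier, counted from the reactant at its lowest located minimum, by 3.4 kcal/mol. Next, going from the gas phase to the SMD (solvation model based on density) continuum model of acetonitrile at B3LYP-D3(BJ)/def2-SVP, in electronic energy, raises the barrier, counted from the reactant at its lowest located minimum, by 2.6 kcal/mol. Finally, going from the gas phase to a conductor-like polarizable continuum model of toluene at B3LYP-D3(BJ)/def2-SVP, in electronic energy, raises the barrier, counted from the reactant at its lowest located minimum, by 1.8 kcal/mol.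

That leaves the far end of the path, the structure with O8 bonded to C6. The step shows a reaction energy of -10.8 kcal/mol in electronic energy between the minima at the two ends of the path at B3LYP-D3(BJ)/def2-SVP in the gas phase. The step has a reaction energy of 0.3 kcal/mol in electronic energy between the minima at the two ends of the path at ωB97M-V/def2-TZVP//B3LYP-D3(BJ)/def2-SVP in the gas phase.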